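Faced with `O=C[C:9]1=[C:2](c2ccccc2)[C@@H:8]2CC[C@H:6]1[C:3]2=[O:5]>>O=C[C:9]1=[CH:6]CC[CH:8]=[C:2]1c1ccccc1.[C-:3]#[O+:5]`, the forecaster thought of the bridge. As drawn, from left to right, this step is a cheletropic loss of carbon monoxide from a cyclic ketone to a diene.

What does the drawing itself settle? C3 carries O5 and links C6 to C8 across a six-membered ring made of C9, C2, C8, two methylene carbons and C6. C2 bears the phenyl group, C9 bears the aldehyde group, and these two carbons share the ring's double bond. C8-C3 and C6-C3 break, so two bonds are lost and the bridge departs with its oxygen as carbon monoxide. C8-C2 rises to a double bond, C9-C6 rises to a double bond, C3-O5 rises to a triple bond, and C2-C9 drops to a single bond.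

What would such a step cost? The forecaster reasoned that conjugation of the new diene with the phenyl and aldehyde groups would lower the barrier. The forecaster argued that breaking two carbon-carbon bonds would still have its price. Would the two breaking bonds stretch alike? The forecaster reasoned that C8 and C6 would differ, with C8 next to the phenyl-bearing C2 and C6 next to the aldehyde-bearing C9. The forecaster thought the aldehyde the better acceptor, and it reasoned that charge should spread toward that group. The forecaster concluded that C6-C3 should be slightly the longer of the two at the transition state. The forecaster pictured that transition state roughly midway along the path, with both bonds stretched and the diene only partly formed.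

Is there one saddle point to speak of? The calculation locates a transition state with a single imaginary frequency of 483i cm-1, and along the path the bonds change in one stage.

Where do the two breaking bonds start? The computed reactant has C8-C3 measuring 1.55 Å at the reactant end of the path and C6-C3 measuring 1.54 Å. How long are they at the saddle point? The optimised structure has C8-C3 measuring 2.24 Å at the transition state. The forecast of 2.14 Å for C8-C3 came out 0.10 Å too short, which counts as a hit. For the other breaking bond, the same structure has C6-C3 measuring 2.03 Å. The forecast of 2.22 Å for C6-C3 came out 0.19 Å too long. The guess that C6-C3 would be the longer of the two breaking bonds does not hold.

Which of the two carries the motion across the saddle point? Of the stretching of the two breaking bonds in the imaginary mode, C8-C3 makes up 31%, and of the stretching of the two breaking bonds in the imaginary mode, C6-C3 makes up 69%.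

Lengths alone leave open how much bonding remains, and that needs a definition before any value means something. The charges are IAO charges and the bond orders are of Wiberg's kind, in the IAO basis, at B3LYP-D3(BJ)/def2-SVP. The saddle point has C8-C3 with a bond order of 0.31 at the transition state and C6-C3 with a bond order of 0.44. C8-C3 has made 66% of its change in bond order, and C6-C3 has made 52% of its change in bond order. The two breaking bonds have made 59% of their change in bond order on average, and the structure has a synchronicity of 0.88 at the transition state.

What of the ring? The three bonds of the diene unit stand at C8-C2 with a bond order of 1.43 at the transition state, C9-C6 with a bond order of 1.30 and C2-C9 with a bond order of 1.28. The departing carbonyl has C3-O5 with a bond order of 2.26. What does its carbon carry? Along the path the calculation has 0.40 e on C3 at the reactant end of the path and 0.20 e on C3 at the transition state.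

Where on the path, then, does the saddle point stand? The blind forecast that the transition state would be central holds: this is a central transition state.

Only the energies remain, and their terms have to be fixed. Here barriers are counted from the reactant at its lowest located minimum; unless something else is named they are given in electronic energy, in the gas phase, at ωB97X-D/def2-TZVP//B3LYP-D3(BJ)/def2-SVP. Between the two sides of the step the calculation gives a 12.8 kcal/mol reaction energy in electronic energy between the separate, relaxed molecules of the two sides at ωB97X-D/def2-TZVP//B3LYP-D3(BJ)/def2-SVP in the gas phase. And how high is the climb itself? The computed transition state stands at a barrier in electronic energy above the reactant at its lowest located minimum at ωB97X-D/def2-TZVP//B3LYP-D3(BJ)/def2-SVP in the gas phase that comes to 40.5 kcal/mol. The blind forecast of 27.0 kcal/mol for the barrier in electronic energy above the reactant at its lowest located minimum at ωB97X-D/def2-TZVP//B3LYP-D3(BJ)/def2-SVP in the gas phase came out 13.5 kcal/mol too low.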